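Groups first, in `CC(C)(C)[C@H]1[C@H]([N+](=O)[O-])[C@H:6]2[N:2]=[N:9][C@@H:8]1[CH:3]=[N:1]2>>CC(C)(C)[C@H]1[C@H]([N+](=O)[O-])[CH:6]=[N:1][CH:3]=[CH:8]1.[N:9]#[N:2]`: the nitro group stands on the ring carbon bonded to C6, and the tert-butyl group on the ring carbon bonded to C8. As drawn, from left to right, this step is a retro-Diels-Alder loss of dinitrogen from the bicyclic adduct of an azine and an alkene.

Left side, one molecule: a bicycle with C6 and C8 as its bridgeheads. Each bridgehead carries one hydrogen and a stereo mark. Three bridges of two atoms run between them. Bridge one: N2 and N9, double-bonded to each other, with N2 on C6 and N9 on C8. Bridge two: N1 and C3, double-bonded to each other, with N1 on C6 and C3 on C8. Bridge three: the two substituted carbons from my opening line, joined by a single bond. Each ring of the bicycle has six atoms. The formal charges are the plus on nitrogen and the minus on oxygen inside the nitro group.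

Right side, two molecules. One is dinitrogen, made of N9 and N2. The other is a monocycle with six ring atoms, one of them nitrogen. C8-N9 breaks and N2-C6 breaks, and no two atoms are bonded here that were unbonded on the left. N9-N2 rises to a triple bond. C6-N1 rises to a double bond, C8-C3 rises to a double bond, and N1-C3 drops to a single bond. That single bond now joins the two double bonds of the ring. On this side, C6 and C8 carry no stereo mark.

Both levels are run on one set of geometries, from B3LYP-D3(BJ)/def2-SVP; the comparison is of electronic energies in the gas phase; reaction energies are differences between the separate, relaxed molecules of the two sides. At B3LYP-D3(BJ)/def2-SVP this step's reaction energy is -30.6 kcal/mol; at B3LYP-D3(BJ)/def2-TZVP it is -36.5 kcal/mol; that is a shift of -5.9 kcal/mol. Among the 538 steps counted for this class, the shift has its median at -5.9 kcal/mol; -6.4 kcal/mol to -5.3 kcal/mol holds eight of ten; this step is among those counted and lies inside that span. With a further step of this class in hand, take 5.9 kcal/mol off the value at B3LYP-D3(BJ)/def2-SVP, and the result estimates its reaction energy at B3LYP-D3(BJ)/def2-TZVP, give or take 0.6 kcal/mol, that span's farthest reach from its median; what the margin covers is the shift's spread among the counted steps, not the error of either level. Worked on this step, -30.6 kcal/mol less 5.9 kcal/mol makes -36.5 kcal/mol: the value at B3LYP-D3(BJ)/def2-TZVP, to the tenth.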